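`Clc1ccccc1[C:1]1=[CH:4][CH2:7][C:9](=[O:6])[CH2:5]1`

Take C7-C9 and C5-C9, the two bonds that have to be broken, and find them in the reaction as drawn: `Clc1ccccc1[C:1]1=[CH:4][CH2:7][C:9](=[O:6])[CH2:5]1>>[O+:6]#[C-:9].Clc1ccccc1[C:1]([CH:4]=[CH2:7])=[CH2:5]`. As drawn, from left to right, this step is a cheletropic loss of carbon monoxide from a cyclic ketone to a diene.

What is the reactant? It is a five-membered ring of carbon atoms, and you walk round it as C1, C4, C7, C9, C5 and back to C1. C9 is the carbonyl carbon, double-bonded to O6, and it has a methylene neighbour on each side: C7 and C5. C1 and C4 carry the one carbon-carbon double bond of that ring. C4 bears one hydrogen. C1 bears none; its substituent is a benzene ring with a chlorine atom on the carbon next to the one joined to C1. None of the bonds of that benzene ring is among those that change.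

What does C9 have to give up? Both of its carbon neighbours: C7-C9 and C5-C9 break in the same step, and C9 leaves with O6 as carbon monoxide. In that small molecule C9-O6 rises to a triple bond, drawn with a formal positive charge on O6 and a formal negative charge on C9.

And what remains of the ring? An open chain of four carbons, C5, C1, C4, C7. Does any pair of atoms have to find a new partner? No: every bond in the products joins atoms that are already bonded in the reactant. The change lies in the bond orders. C7-C4 rises to a double bond, C1-C5 rises to a double bond, and C4-C1 drops to a single bond. C7 and C5 are now the two methylene ends of the diene.

Both barriers are electronic energies in the gas phase, counted from the reactant at its lowest located minimum, on geometries from B3LYP-D3(BJ)/def2-SVP. This step's barrier reads 55.2 kcal/mol at B3LYP/def2-SVP and 53.8 kcal/mol at B3LYP-D3(BJ)/def2-SVP, a move by -1.4 kcal/mol. Of its class 378 steps are computed alike: for them that move has a median of -1.1 kcal/mol, and eight of ten lie between -1.8 kcal/mol and -0.6 kcal/mol: this step lies inside that span. What to allow for on a next step of this class computed alike: 0.7 kcal/mol around the barrier at B3LYP/def2-SVP with the class's median added, as in eight of ten or more of these steps. For this step too the sum came within the allowance: 54.1 kcal/mol, 0.3 kcal/mol from its barrier at B3LYP-D3(BJ)/def2-SVP.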